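`C/[N:6]=[N+:9](\C)[N-:4]C.C[CH:1]=[CH2:2]>>C[N:6]1[N:9](C)[N:4](C)[C@H:1](C)[CH2:2]1`

`C/[N:6]=[N+:9](\C)[N-:4]C.N#CC[CH:1]=[CH2:2]>>C[N:6]1[N:9](C)[N:4](C)[C@H:1](CC#N)[CH2:2]1`

One class holds both reactions shown: taken from left to right as drawn, either one is a 1,3-dipolar cycloaddition of an azimine to an alkene.

One group changes between the two: the substituent on C1 is a methyl group in the methyl member and a cyanomethyl group in the cyanomethyl member. Left-hand side of each reaction: two molecules. One is the azimine, a chain of three nitrogens, N6, N9 and N4, with a methyl group on each; N6 and N9 share a double bond, N9 carries the positive formal charge and N4 the negative one. The other is the alkene, with a double bond between C1 and C2; C2 is a methylene end. Right-hand side: one molecule, a saturated ring of five atoms, N6, N9, N4, C1 and C2, with both formal charges gone. Two bonds form, N6-C2 and N4-C1, in both members. N6-N9 drops to a single bond, and C2-C1 drops to a single bond. The changed group sits directly on C1 on both sides: on an alkene carbon on the left, on a ring carbon bonded to N4 on the right. In the cyanomethyl member a methylene carbon links C1 to the cyano group, which stands one atom removed from C1.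

For both members the reaction energy is taken between the separate, relaxed molecules of the two sides, right-hand side less left-hand side; lower means more negative or less positive, and a lower member is named only where the two differ by more than 1.0 kcal/mol; the structures of reactants and products were optimised once, at B3LYP-D3(BJ)/def2-SVP, and both levels use them; neither the kind of energy nor the medium changes: each number is an electronic reaction energy in the gas phase.

The reaction energies at B3LYP-D3(BJ)/def2-SVP are -28.8 kcal/mol (the methyl member) and -34.4 kcal/mol (the cyanomethyl member): a difference of 5.6 kcal/mol, and the cyanomethyl member lies lower.

At ωB97M-V/def2-TZVP the reaction energy of the methyl member is -32.5 kcal/mol and that of the cyanomethyl member -37.1 kcal/mol; the difference comes to 4.6 kcal/mol, and the lower value belongs to the cyanomethyl member.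

On paper, the cyanomethyl member's reaction forwards and the methyl member's backwards add up to an exchange, whose energy is the cyanomethyl member's reaction energy less the methyl member's.

Between B3LYP-D3(BJ)/def2-SVP and ωB97M-V/def2-TZVP the shifts in reaction energy are -3.7 kcal/mol for the methyl member, -2.7 kcal/mol for the cyanomethyl member: the difference goes from -5.6 kcal/mol to -4.6 kcal/mol, a change of 1.0 kcal/mol.

Within the class (289 counted pairs from 214 reactions), 0.8 kcal/mol is the median size of a difference's change, 1.4 kcal/mol that of a reaction energy's shift; in eight pairs out of ten the change is 1.4 kcal/mol or less; a lower member is named at B3LYP-D3(BJ)/def2-SVP in 224 pairs; at ωB97M-V/def2-TZVP that member stays lower in 203, gives way in none, and the call is too close in 21; that count includes this pair.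

In the case of one more pair from this class, take the difference as it stands at B3LYP-D3(BJ)/def2-SVP and use that value at ωB97M-V/def2-TZVP: eight pairs out of ten stay within 1.4 kcal/mol; of the 224 ranked pairs the ranking survives in 203; the 0.8 kcal/mol of a difference compares with 1.4 kcal/mol for a reaction energy on its own: larger, though not double; whether either level is right in itself, these counts do not say.

For this pair the rule is off by 1.0 kcal/mol, a miss within the 1.4 kcal/mol that covers eight pairs in ten; the ranking is the same both times: the cyanomethyl member lies lower at B3LYP-D3(BJ)/def2-SVP and at ωB97M-V/def2-TZVP.

How often such an estimate holds was counted on some computed cases of the class; for further cases it may hold less often.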